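The groups at the reacting atoms can be read from the drawn step, `COc1ccc([S@@:1](=[O:6])[C@@H:2](C)[CH3:7])cc1>>COc1ccc([S:1][OH:6])cc1.C[CH:2]=[CH2:7]`. As drawn, from left to right, this step is a sulfoxide syn elimination. The reactant `COc1ccc([S@@](=O)C(C)C)cc1` has S1 at its centre. S1 carries O6 through a drawn double bond, a benzene ring that bears a methoxy group para to S1, and an isopropyl group attached through C2. The configuration at S1 is specified in the drawing. C2 is a methine carbon: besides S1 it holds one hydrogen and two methyl groups. One of those methyl groups is C7, and one of the three hydrogens on C7 is H7. The other methyl group carries no label, and it takes no part in the bond changes; neither do the benzene ring and the methoxy group. In the reactant, O6 bears no atom besides S1, and the chain of bonds from O6 to H7 runs through S1, C2 and C7. Five bonds change along this chain and across its ends. H7-O6 forms. H7-C7 breaks, and C2-S1 breaks. C7-C2 rises to a double bond, and S1-O6 drops to a single bond. C2-S1 is the only link between the sulfur-bearing part and the isopropyl part, so its loss gives two molecules. In `COc1ccc([S:1][OH:6])cc1`, S1 holds the benzene ring and O6, and O6 bears the former H7 as a new hydroxyl group. In propene, `[CH2:7]=[CH:2]C`, C2 bears the unlabelled methyl group and one hydrogen, C7 bears two hydrogens, and the new double bond joins these two carbons. Both barriers count from the reactant at its lowest located minimum, at B3LYP-D3(BJ)/def2-SVP in the gas phase, with geometries and harmonic frequencies of that level; in this class one molecule passes through the saddle point. Zero-point energy is what a molecule's vibrations keep at absolute zero; a barrier takes in its change from starting point to saddle point. The barrier goes from 22.9 kcal/mol in electronic energy to 19.0 kcal/mol with zero-point energy: by -3.9 kcal/mol. Four in five of 66 counted reactions of the class show a correction from -4.3 kcal/mol to -3.6 kcal/mol, median -4.0 kcal/mol. For a further reaction of the class: its electronic barrier less 4.0 kcal/mol, margin 0.4 kcal/mol: enough in at least four of five counted reactions. What the median correction gives here, 18.9 kcal/mol, misses the computed 19.0 kcal/mol by 0.1 kcal/mol: inside the margin. B3LYP-D3(BJ)/def2-SVP puts this step's electronic barrier too low: on the same geometries ωB97M-V/def2-TZVP gives 35.3 kcal/mol.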